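Given the azide `N#Cc1ccc([N:9]=[N+:1]=[N-:8])cc1` and the alkyne `[CH:6]#[C:2]CC(=O)OC`, which of the two possible ring closures has the lower barrier, and how do the two transition states compare?

Both paths start from these same two molecules, and what differs between them is the way round in which the molecules meet. In the azide, N9 carries the ring with the cyano group, N1 stands in the middle of the nitrogen chain, and N8 is the terminal nitrogen. In the alkyne, C2 carries the methylene group that leads on to the ester group, and C6 is the terminal carbon with its hydrogen. Each molecule has two different ends, so two orientations exist. The new five-membered ring takes all three nitrogens of the azide and both carbons of the triple bond, while the cyano group and the ester group stay as drawn.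

On the path called substituted carbon at substituted nitrogen, `N#Cc1ccc([N:9]=[N+:1]=[N-:8])cc1.COC(=O)C[C:2]#[CH:6]>>COC(=O)C[c:2]1[n:9](-c2ccc(C#N)cc2)[n:1][n:8][cH:6]1`, the new bonds are N9-C2 and N8-C6. The product is `COC(=O)C[c:2]1[cH:6][n:8][n:1][n:9]1-c1ccc(C#N)cc1`, in which C2 and N9 are ring neighbours. On the path called substituted carbon at terminal nitrogen, `N#Cc1ccc([N:9]=[N+:1]=[N-:8])cc1.COC(=O)C[C:2]#[CH:6]>>COC(=O)C[c:2]1[n:8][n:1][n:9](-c2ccc(C#N)cc2)[cH:6]1`, the new bonds are N9-C6 and N8-C2. The product is `COC(=O)C[c:2]1[cH:6][n:9](-c2ccc(C#N)cc2)[n:1][n:8]1`, in which C6 stands between C2 and N9. Each path is a single reaction step with one transition state.

Three things are open. How far has each new bond come at its transition state? How high is each barrier? And how evenly do the two new bonds share the change on each path?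

Bond orders are Wiberg bond orders in the IAO basis, at B3LYP-D3(BJ)/def2-SVP. Start with the pair on the first path: N9-C2 has made 20% of its change in bond order at the transition state of the substituted carbon at substituted nitrogen path, and N8-C6 has made 26% of its change in bond order. Now the other pairing of the same atoms: N9-C6 has made 21% of its change in bond order at the transition state of the substituted carbon at terminal nitrogen path, and N8-C2 has made 24% of its change in bond order.

Next come the heights of the two transition states. Energies are given in electronic energy at ωB97M-V/def2-TZVP//B3LYP-D3(BJ)/def2-SVP in the gas phase and a barrier is counted from the separated molecules, unless something else is named. Setting the two paths side by side, going from the substituted carbon at substituted nitrogen path to the substituted carbon at terminal nitrogen path raises the barrier in electronic energy above the separated molecules at ωB97M-V/def2-TZVP//B3LYP-D3(BJ)/def2-SVP in the gas phase by 2.8 kcal/mol, from 16.8 kcal/mol to 19.6 kcal/mol. That gap carries the verdict: the substituted carbon at substituted nitrogen path is favoured over the substituted carbon at terminal nitrogen path, of the paths computed.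

What, then, can be said of the two transition states themselves? Where on its path does each one stand? The transition state is early in both paths. How far have the forming bonds come on average? The mean share of their change in bond order that the two forming bonds have made at the transition state of the substituted carbon at substituted nitrogen path, 23%, and that at the transition state of the substituted carbon at terminal nitrogen path, 23%, are about the same.

How even is the bond making? The synchronicity at the transition state of the substituted carbon at substituted nitrogen path, 0.85, is smaller than that at the transition state of the substituted carbon at terminal nitrogen path, 0.95. Bond by bond, at the transition state of the substituted carbon at terminal nitrogen path, N8-C2 and N9-C6 are about equally far along.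

What about the far end of each path, where the two rings carry the same groups in different places? The reaction energy in electronic energy between the separate, relaxed molecules of the two sides at ωB97M-V/def2-TZVP//B3LYP-D3(BJ)/def2-SVP in the gas phase on the substituted carbon at substituted nitrogen path, -72.2 kcal/mol, is higher than that on the substituted carbon at terminal nitrogen path, -74.2 kcal/mol.

And the two barriers at the level used for the geometries? The barrier in electronic energy above the separated molecules at B3LYP-D3(BJ)/def2-SVP in the gas phase on the substituted carbon at substituted nitrogen path, 10.0 kcal/mol, is lower than that on the substituted carbon at terminal nitrogen path, 13.5 kcal/mol.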